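Question: how does the open chain `C/C=C(O)\C(N)=N\C` close to the four-membered ring `C[C@@H]1C(O)=C(N)N1C`, where does the transition state lie, and how high is the barrier?

The labelled reaction is `C/[N:2]=[C:7](N)/[C:9](O)=[CH:3]\C>>C[N:2]1[C:7](N)=[C:9](O)[C@H:3]1C`. The reacting atoms make a chain of four: N2, C7, C9, C3. N2 carries a methyl group and is drawn with a double bond to C7. C7 bears an amino group, and C9 bears a hydroxyl group. C9 is drawn with a double bond to C3, and C3 holds one hydrogen and a methyl group. In the product the two ends of the chain are joined, so a ring of four atoms closes. C3-N2 forms. C9-C3 drops to a single bond, C7-C9 rises to a double bond, and C7-N2 drops to a single bond. No bond is broken as drawn, and C3 becomes a stereocentre.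

From the structures one would expect a single pericyclic motion to do all of this. The forecaster reasoned that such a motion should leave no room for an intermediate or a plateau. The forecaster thought that the amino and hydroxyl groups would stabilise the open chain over the ring, so that the product should lie above the reactant. The forecaster inferred that the transition state would therefore lie toward the product side. For the barrier the forecaster reasoned from the all-carbon parent ring closure. It reasoned that nitrogen at one end should change the height only slightly, and that the two groups would add something on top.

Now the path itself, from the reactant end to the product end. A convention is needed for the energies: unless something else is named, an energy here is an electronic energy at B3LYP-D3(BJ)/def2-SVP in the gas phase, and a barrier is counted from the minimum at the reactant end of the path. For the bonds, bond orders are Wiberg bond orders in the IAO basis. The thing to watch in the molecule is the distance between the two chain ends. On the way up, at 26% of the stretch of the path in which the bonds change the electronic energy at B3LYP-D3(BJ)/def2-SVP in the gas phase is 43.0 kcal/mol above the minimum at the reactant end of the path, with C3-N2 at 2.31 Å (bond order 0.21). What comes next is the top of the profile. The calculation gives a barrier of 53.1 kcal/mol in electronic energy above the minimum at the reactant end of the path at B3LYP-D3(BJ)/def2-SVP in the gas phase. On the same geometries the calculation gives a barrier of 53.9 kcal/mol in electronic energy above the minimum at the reactant end of the path at ωB97M-V/def2-TZVP//B3LYP-D3(BJ)/def2-SVP in the gas phase. On the height: the blind forecast of 42.0 kcal/mol for the barrier in electronic energy above the minimum at the reactant end of the path at B3LYP-D3(BJ)/def2-SVP in the gas phase came out 11.1 kcal/mol too low.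

Where on the path does this top stand? In the calculation, the transition state comes at 57% of the stretch of the path in which the bonds change, and C3-N2 is half changed at 53% of that stretch. On the position: the blind forecast that the transition state would be late does not hold: judged by how far the bond changes have come, the transition state is central.

Beyond the top the ring bond is again the thing to look at. Near the product end, at 95% of the stretch of the path in which the bonds change the electronic energy at B3LYP-D3(BJ)/def2-SVP in the gas phase is 38.8 kcal/mol above the minimum at the reactant end of the path, with C3-N2 at 1.66 Å (bond order 0.87). On the form of the path: the blind forecast that the path would run in one stage holds: the path runs in one stage.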